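In `Fc1ccc([N:5]=[N+:9]=[N-:2])cc1.c1ccc([N:6]=[C:7]=[S:4])cc1>>Fc1ccc(-[n:5]2[n:9][n:2][n:6](-c3ccccc3)[c:7]2=[S:4])cc1`, two new bonds have to be made, N5-C7 and N2-N6. N5 is the azide nitrogen that carries the fluorophenyl ring, N2 is the terminal nitrogen of the same azide, and N9 stands between them. On the other partner, C7 is the central carbon of the isothiocyanate group, double-bonded to N6 on one side and to S4 on the other, and N6 carries the phenyl ring. C7-N6 and N5-N9 each drop to a single bond in the product as drawn. In that drawn product, N5, N9, N2, N6 and C7 make up a five-membered ring, and S4 stands on C7 outside that ring. At the saddle point, five of the six labelled atoms form a ring, and a bond that changes only in its computed order, C7-S4, lies outside it.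

The step drawn here, read from left to right, is a 1,3-dipolar cycloaddition of an organic azide to an isothiocyanate. This way round at the carbon-nitrogen double bond is one of several ways in which these two partners could add: at either double bond of the isothiocyanate group, and either way round at each; calculation alone does not settle which way such partners take in an experiment.

The saddle point and the minima on both sides were optimised at B3LYP-D3(BJ)/def2-SVP. Every other level named below is a single point on those optimised structures. Two questions stand open. How high is the barrier at the geometry's own level, and what reaction energy comes with it? How far do these numbers differ at the other levels?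

The level here is B3LYP-D3(BJ)/def2-SVP in the gas phase and the kind of energy electronic energy, save where another is named; a barrier is measured from the separated molecules. For the climb to the saddle point, the calculation arrives at a barrier of 22.7 kcal/mol above the separated molecules, in electronic energy at B3LYP-D3(BJ)/def2-SVP in the gas phase. The step as a whole, from the two reactants to the ring product, comes with a reaction energy between the separate, relaxed molecules of the two sides, in electronic energy at B3LYP-D3(BJ)/def2-SVP in the gas phase that comes to -23.1 kcal/mol. What part does the dispersion term play in this barrier? At B3LYP-D3(BJ)/def2-SVP, in electronic energy, the D3(BJ) dispersion term lowers the barrier, counted from the separated molecules, by 8.6 kcal/mol.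

The first single-point level is B3LYP/def2-SVP, which carries no dispersion term. Its climb comes out as a barrier of 31.3 kcal/mol above the separated molecules, in electronic energy at B3LYP/def2-SVP//B3LYP-D3(BJ)/def2-SVP in the gas phase. For the whole step it returns a reaction energy between the separate, relaxed molecules of the two sides, in electronic energy at B3LYP/def2-SVP//B3LYP-D3(BJ)/def2-SVP in the gas phase that comes to -13.8 kcal/mol.

The basis set changes next, in B3LYP/6-31G(d). The calculation now reports a barrier of 30.6 kcal/mol above the separated molecules, in electronic energy at B3LYP/6-31G(d)//B3LYP-D3(BJ)/def2-SVP in the gas phase. The two sides of the step are separated by a reaction energy between the separate, relaxed molecules of the two sides, in electronic energy at B3LYP/6-31G(d)//B3LYP-D3(BJ)/def2-SVP in the gas phase that comes to -15.3 kcal/mol. In electronic energy in the gas phase, the change from B3LYP-D3(BJ)/def2-SVP to B3LYP/6-31G(d)//B3LYP-D3(BJ)/def2-SVP raises the barrier, counted from the separated molecules, by 7.9 kcal/mol.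

Another functional comes in with PBE0-D3(BJ)/def2-SVP, on the basis set of the geometry's own level. Here the calculation yields a barrier of 22.2 kcal/mol above the separated molecules, in electronic energy at PBE0-D3(BJ)/def2-SVP//B3LYP-D3(BJ)/def2-SVP in the gas phase. The step as a whole then carries a reaction energy between the separate, relaxed molecules of the two sides, in electronic energy at PBE0-D3(BJ)/def2-SVP//B3LYP-D3(BJ)/def2-SVP in the gas phase that comes to -31.7 kcal/mol. In electronic energy in the gas phase, the change from B3LYP-D3(BJ)/def2-SVP to PBE0-D3(BJ)/def2-SVP//B3LYP-D3(BJ)/def2-SVP moves the barrier, counted from the separated molecules, by 0.5 kcal/mol, which counts as about the same.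

The same basis set serves ωB97X-D/def2-SVP. The saddle point now stands at a barrier of 26.0 kcal/mol above the separated molecules, in electronic energy at ωB97X-D/def2-SVP//B3LYP-D3(BJ)/def2-SVP in the gas phase. Between the two sides lies a reaction energy between the separate, relaxed molecules of the two sides, in electronic energy at ωB97X-D/def2-SVP//B3LYP-D3(BJ)/def2-SVP in the gas phase that comes to -29.9 kcal/mol. In electronic energy in the gas phase, the change from B3LYP-D3(BJ)/def2-SVP to ωB97X-D/def2-SVP//B3LYP-D3(BJ)/def2-SVP raises the barrier, counted from the separated molecules, by 3.3 kcal/mol.

The remaining level, ωB97M-V/def2-TZVP, differs from the geometry's own level in functional and basis set at once. Its climb is a barrier of 26.8 kcal/mol above the separated molecules, in electronic energy at ωB97M-V/def2-TZVP//B3LYP-D3(BJ)/def2-SVP in the gas phase. For the whole step the calculation has a reaction energy between the separate, relaxed molecules of the two sides, in electronic energy at ωB97M-V/def2-TZVP//B3LYP-D3(BJ)/def2-SVP in the gas phase that comes to -27.3 kcal/mol. In electronic energy in the gas phase, the change from B3LYP-D3(BJ)/def2-SVP to ωB97M-V/def2-TZVP//B3LYP-D3(BJ)/def2-SVP raises the barrier, counted from the separated molecules, by 4.1 kcal/mol.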